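Let us start with what the drawing tells us. The carbene `[Cl:6][C:1][Cl:7]` has one carbon, C1, which carries the two chlorines Cl6 and Cl7. Its partner `O=C1CCC[CH:3]=[C:9]1F` is a six-membered ring with a ketone in it. The ring's double bond runs between C3 and C9. C9 carries the fluorine and is joined directly to the carbonyl carbon. C3 carries a hydrogen and is joined to a ring methylene. In the product `O=C1CCC[C@@H]2C(Cl)(Cl)[C@]12F` C1 is bonded to both alkene carbons. That means C1-C3 forms, C1-C9 forms, and C3-C9 drops to a single bond, so a three-membered ring is fused onto the six-membered one.

What would we say with only these structures on the board? The forecaster reasoned that the empty orbital of the carbene would seek one end of the alkene while its lone pair would tilt toward the other end. It thought that donation from the fluorine lone pair should leave C3 with the greater electron density of the two, and it expected C1 to bond to C3 before C9. The forecaster argued that the carbonyl group should deactivate the alkene, and it guessed that substitution at the double bond would push the barrier above that of a plain alkene. The forecaster judged that the strong release of energy should put the transition state early. It pictured the second bond closing smoothly, so that no intermediate would appear and the path would run in one stage.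

Now we walk along the path itself. We need conventions before any number goes on the board: the level is B3LYP-D3(BJ)/def2-SVP in the gas phase and the energies are given in electronic energy, unless something else is named; a barrier is counted from the complex of the two partners. For the bonds, the bond orders are of Wiberg's kind, in the IAO basis.

How high is the climb out of the complex? The calculation gives a 1.1 kcal/mol barrier in electronic energy above the complex of the two partners at B3LYP-D3(BJ)/def2-SVP in the gas phase. On the same geometries the second method returns a 4.5 kcal/mol barrier in electronic energy above the complex of the two partners at ωB97M-V/def2-TZVP//B3LYP-D3(BJ)/def2-SVP in the gas phase. Concerning the height, the blind forecast of 12.0 kcal/mol for the barrier in electronic energy above the complex of the two partners at B3LYP-D3(BJ)/def2-SVP in the gas phase was 10.9 kcal/mol too high.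

Where on the path does the top sit? We find that the transition state lies at 23% of the stretch of the path in which the bonds change. The blind forecast that the transition state would be early holds: judged by how far the bond changes have come, the transition state is early.

Next we look past the top, at the two distances from C1 to the alkene carbons. Around the middle, at 52% of the stretch of the path in which the bonds change the electronic energy at B3LYP-D3(BJ)/def2-SVP in the gas phase is 7.4 kcal/mol below the complex of the two partners, with C1-C3 at 1.75 Å (bond order 0.78), C1-C9 at 2.40 Å (0.43). For each bond we can also ask where its own midpoint falls. In the computed path C1-C3 is half changed at 37% of the stretch of the path in which the bonds change, and C1-C9 is half changed at 58% of that stretch. As to the sequence, the blind forecast that C1-C3 would change before C1-C9 along the path holds: along the path C1-C9 lags behind C1-C3.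

What remains is the closing of the small ring, so we keep our eyes on the same two distances and on the energy. At the end, at 100% of the stretch of the path in which the bonds change the electronic energy at B3LYP-D3(BJ)/def2-SVP in the gas phase is 45.9 kcal/mol below the complex of the two partners, with C1-C3 at 1.51 Å (bond order 0.97), C1-C9 at 1.69 Å (0.80).

Is there any resting place between the complex and the product? On the shape of the path, the blind forecast that the path would run in one stage holds: the path runs in one stage.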